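Both reactions start from the same methyl azide, `C[N:9]=[N+:4]=[N-:8]`, and in both a nitrile adds across its two outer nitrogens: N9, which carries the methyl group, and N8. As drawn, the two reactions are `C[N:9]=[N+:4]=[N-:8].C1COC([C:7]#[N:6])O1>>C[n:9]1[n:4][n:8][n:6][c:7]1C1OCCO1` and `C[N:9]=[N+:4]=[N-:8].Fc1cc(F)cc([C:7]#[N:6])c1>>C[n:9]1[n:4][n:8][n:6][c:7]1-c1cc(F)cc(F)c1`. Each forms the same two new bonds, N9-C7 and N8-N6, and each closes a tetrazole ring that keeps N4 between N9 and N8. Only the group on C7 differs. In the 1,3-dioxolan-2-yl member, C7 is joined to a saturated ring carbon that bears two oxygens; in the 3,5-difluorophenyl member, it is joined to a benzene ring with fluorine at both meta positions. The varied group sits directly on an atom that gains a bond, while N6, the nitrile nitrogen bonded to C7, carries no group of its own.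

What does the swap do to the barrier? What happens at each forming bond in the transition state? What charge does C7 carry there, and where does each step end?

What follows is electronic energy at ωB97M-V/def2-TZVP on geometries from B3LYP-D3(BJ)/def2-SVP in the gas phase, with each barrier counted from the separated molecules, wherever nothing else is named. On that footing, from the 3,5-difluorophenyl member to the 1,3-dioxolan-2-yl member the barrier in electronic energy above the separated molecules at ωB97M-V/def2-TZVP//B3LYP-D3(BJ)/def2-SVP in the gas phase goes down by 2.5 kcal/mol, from 24.2 kcal/mol to 21.7 kcal/mol.

The saddle points come next. The bond orders are of Wiberg's kind, in the IAO basis and the charges are IAO charges, at B3LYP-D3(BJ)/def2-SVP. In the calculation, the transition state is early in both members. How long is N9-C7, the bond at the carbon that holds the varied group, and what charges sit on the three nitrogens that take part in the new bonds? The two members are about the same in the N9-C7 distance, the charge on N9, the charge on N8 and the charge on N6, all at the transition state. The other forming bond lies at the nitrile nitrogen, and for it the optimised structures give this comparison: N8-N6 at the transition state of the 1,3-dioxolan-2-yl member, 2.16 Å, is longer than that bond at the transition state of the 3,5-difluorophenyl member, 2.10 Å. At C7 itself, the charge on C7 at the transition state of the 1,3-dioxolan-2-yl member, 0.09 e, is more negative than that at the transition state of the 3,5-difluorophenyl member, 0.13 e.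

Each path runs on to its tetrazole, where the reaction energy in electronic energy between the separate, relaxed molecules of the two sides at ωB97M-V/def2-TZVP//B3LYP-D3(BJ)/def2-SVP in the gas phase for the 1,3-dioxolan-2-yl member, -37.0 kcal/mol, is lower than that for the 3,5-difluorophenyl member, -34.8 kcal/mol. For the two barriers there is also a second reading: the barrier in electronic energy above the separated molecules at B3LYP-D3(BJ)/def2-SVP in the gas phase for the 1,3-dioxolan-2-yl member, 15.9 kcal/mol, is lower than that for the 3,5-difluorophenyl member, 19.6 kcal/mol.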